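The forecaster thought at once of an acyl shift across a small ring. In `N[C@@H:3]([CH:5]=O)[C:9](=[O:7])O` the formyl carbon C5 sits on C3, the carbon that also bears the amino group and the carboxyl carbon C9. In `N/[CH:3]=[C:9](\O)[O:7][CH:5]=O` the same formyl carbon hangs on O7, the former carbonyl oxygen of the acid. As drawn, C3-C5 breaks and C5-O7 forms, while C3-C9 rises to a double bond and C9-O7 drops to a single bond. The four atoms C3, C5, O7 and C9 make up the ring of the transition state.

How costly should such a step be? The forecaster reasoned that a migrating carbon would have to hold on to two centres at once inside a ring of four. It reasoned that the electrons would have to reorganise across only two bonds. It expected some help from the amino group on C3 and from the carbonyl group on C5, and it expected that help to soften the cost without removing it. With no catalyst and no surrounding medium, the forecaster expected a high barrier.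

Where on the path should the saddle point lie? The forecaster reasoned that breaking and making would be coupled and that the overall energy change would be small. It concluded that the transition state should stand midway.

What lengths should go with that? The forecaster expected the breaking carbon-carbon bond to be stretched while the forming carbon-oxygen bond would still be long. It reasoned that the product bond should be the shorter of the two when each is whole.

Now the geometry that the calculation gives. The path starts with C3-C5 at 1.53 Å at the reactant end of the path. The saddle point shows C5-O7 at 1.82 Å and C3-C5 at 2.21 Å at the transition state. The new link ends as C5-O7 at 1.33 Å at the product end of the path.

How far has each bond changed at that point? For what follows, charges are IAO charges and bond orders are Wiberg bond orders in the IAO basis, at B3LYP-D3(BJ)/def2-SVP. The calculation gives a bond order of 0.27 for C3-C5 at the transition state and a bond order of 0.41 for C5-O7. In terms of progress, C3-C5 has covered 73% of the way to its product bond order, and C5-O7 has covered 36% of the way to its product bond order. The calculation finds that C3-C5 is further along than C5-O7 at the transition state. For the pair as a whole, on average the two forming and breaking bonds stand at 55% of their change in bond order at the transition state. The two bonds of the acid skeleton show a bond order of 1.26 for C3-C9 and a bond order of 1.20 for C9-O7. As for the course of events, along the path the bonds change in one stage.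

How high is the climb? On the convention, energies are given in electronic energy at M06-2X/def2-TZVP//B3LYP-D3(BJ)/def2-SVP in the gas phase, unless something else is named, and a barrier is counted from the minimum at the reactant end of the path. The calculation gives a 51.1 kcal/mol barrier in electronic energy above the minimum at the reactant end of the path at M06-2X/def2-TZVP//B3LYP-D3(BJ)/def2-SVP in the gas phase. Across the whole step it gives a reaction energy of 9.8 kcal/mol in electronic energy between the minima at the two ends of the path at M06-2X/def2-TZVP//B3LYP-D3(BJ)/def2-SVP in the gas phase.

The verdicts come item by item. On the height: the blind forecast of 48.0 kcal/mol for the barrier in electronic energy above the minimum at the reactant end of the path at M06-2X/def2-TZVP//B3LYP-D3(BJ)/def2-SVP in the gas phase came out 3.1 kcal/mol too low. On the place of the saddle point: the blind forecast that the transition state would be central holds: this is a central transition state. On the forming bond: the blind forecast of 1.85 Å for C5-O7 at the transition state came out 0.03 Å too long, which counts as a hit. On the breaking bond: the forecast of 2.05 Å for C3-C5 came out 0.16 Å too short.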